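What did the forecaster have to work with? Only the drawn structures, the list of changing bonds, the level and the medium. No energy, no distance and no bond order lay before it.

What do the structures show? The reactant `C[CH:4]1[CH2:5][NH:7][CH:1](N)[CH:8]1C` is a saturated ring of five atoms, made of C1, N7, C5, C4 and C8. C1 carries an amino group, and C4 and C8 each carry a methyl group. On the product side stand two molecules, `N[CH-:1][NH+:7]=[CH2:5]` and `C/[CH:4]=[CH:8]/C`. Between these pictures C1-C8 breaks and C4-C5 breaks. The fragment of C1, N7 and C5 is drawn with a formal negative charge on C1 and a formal positive charge on N7.

How did the forecaster reach a barrier? The forecaster reasoned that the ring, with its two extra single bonds, should be more stable than the two fragments. It reasoned that the barrier would be the cost of the opening plus whatever the reverse addition would need. The forecaster thought that the amino group on C1 would stabilise the charged fragment, and that the two methyl groups would ease the opening somewhat.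

What did it expect of the transition state? The forecaster argued that a costly opening should give a transition state resembling the products, which it expected to be late. It expected both breaking bonds to be stretched beyond a normal single bond. The forecaster judged that C1-C8 would be the more stretched of the two, since the amino group should accommodate the charge developing at C1; for the negative charge drawn there that premise is mistaken, as an amino group is a π donor and stabilises positive charge instead.

What does the saddle point look like? The geometry of the calculation shows C1-C8 at 2.52 Å and C4-C5 at 2.36 Å at the transition state. A word on terms: by bond order is meant the Wiberg bond order in the IAO basis, by charge the IAO charge, at B3LYP-D3(BJ)/def2-SVP on the data set's geometries. On how far each breaking bond has come: C1-C8 stands at 71% of its change in bond order at the transition state, and C4-C5 stands at 68% of its change in bond order. The bond between the two methyl-bearing carbons appears as C8-C4 with a bond order of 1.59, and beside it stands C1-N7 with a bond order of 1.26.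

How high is the climb? On conventions: the level is B3LYP-D3/TZVP in the gas phase and the energies are given in electronic energy, unless something else is named; a barrier is counted from the reactant as the data set optimised it on its own. Bond orders and charges are ours, at B3LYP-D3(BJ)/def2-SVP on the geometries of the RGD1 data set; the energies are that set's own, at B3LYP-D3/TZVP; the set assigned the saddle point to this reaction with a trained classifier, and it reports no path followed from it at a DFT level. The calculation gives a barrier in electronic energy at B3LYP-D3/TZVP in the gas phase (above the reactant as the data set optimised it on its own) that comes to 64.9 kcal/mol. For the two sides it gives a reaction energy of 58.8 kcal/mol in electronic energy at B3LYP-D3/TZVP in the gas phase (between the molecules of the two sides, each as the data set optimised it on its own). For the back reaction it gives a reverse barrier of 6.1 kcal/mol in electronic energy at B3LYP-D3/TZVP in the gas phase (above the separate products, each as the data set optimised it on its own).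

What became of each item? On the barrier: the blind forecast of 42.0 kcal/mol for the barrier in electronic energy at B3LYP-D3/TZVP in the gas phase (above the reactant as the data set optimised it on its own) was 22.9 kcal/mol too low. On the position of the transition state: the blind forecast that the transition state would be late holds: the transition state is late. On the bond at the amino-bearing carbon: the blind forecast of 2.25 Å for C1-C8 at the transition state was 0.27 Å too short. On the other breaking bond: the forecast of 2.15 Å for C4-C5 was 0.21 Å too short.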